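`C[C:3]1(C)[CH:4]=[CH:6][CH:5]=[CH:1][S:2]1>>C[C:3](C)=[CH:4]/[CH:6]=[CH:5]\[CH:1]=[S:2]`

`C[C:3]1(C)[S:2][CH:1]=[CH:5][CH:6]=[C:4]1C(F)(F)F>>C[C:3](C)=[C:4](C(F)(F)F)/[CH:6]=[CH:5]\[CH:1]=[S:2]`

One class holds both reactions shown: taken from left to right as drawn, either one is a six-electron ring opening of a 2H-thiopyran, in which the bond from sulfur to the saturated ring carbon breaks, to an open-chain thiocarbonyl compound with a cis middle double bond.

Put a trifluoromethyl group on C4 in place of the hydrogen there, and the hydrogen member becomes the trifluoromethyl member: that is the single change between the two drawings. On the left-hand side of each reaction stands a ring of six atoms, in the order S2, C3, C4, C6, C5, C1 and back to S2. C3 is the saturated ring carbon and carries two methyl groups. On the right-hand side of each stands an open chain, with S2 at one end and C3 with its two methyl groups at the other. The changes are the same in both members. S2-C3 breaks, and the ring is open. S2-C1 rises to a double bond, C3-C4 rises to a double bond, and C6-C5 rises to a double bond. C4-C6 drops to a single bond, and C5-C1 drops to a single bond. The trifluoromethyl group sits on C4 on both sides, so it stands on an atom whose bonds change: C3-C4 and C4-C6 meet there. C4 is also the direct neighbour of C3, one of the two atoms of the broken bond.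

The four numbers rest on the structures optimised in the gas phase; which member has the lower, that is the more negative, reaction energy is said only for differences above 1.0 kcal/mol; for both members the reaction energy is taken between the reactant and the product, each at its lowest located minimum, right-hand side less left-hand side; only the medium changes; the reaction energies stay electronic and at B3LYP-D3(BJ)/def2-SVP.

The hydrogen member's reaction energy in the gas phase amounts to 10.9 kcal/mol, the trifluoromethyl member's to 19.1 kcal/mol: the hydrogen member is lower in reaction energy by 8.2 kcal/mol.

The reaction energies in a conductor-like polarizable continuum model of acetonitrile are 8.2 kcal/mol (the hydrogen member) and 17.3 kcal/mol (the trifluoromethyl member): a difference of 9.1 kcal/mol, and the hydrogen member lies lower.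

The difference, the trifluoromethyl member's reaction energy less the hydrogen member's, is what a formal exchange would cost or give: the trifluoromethyl member's reaction forwards together with the hydrogen member's backwards.

The shifts from the gas phase to the conductor-like model of acetonitrile are -2.7 kcal/mol (the hydrogen member) and -1.8 kcal/mol (the trifluoromethyl member): the difference goes from +8.2 kcal/mol to +9.1 kcal/mol, a change of 0.9 kcal/mol.

In this class, where 222 pairs of 205 reactions are counted, one reaction energy shifts by 1.5 kcal/mol and a pair's difference by 0.6 kcal/mol (median sizes); in eight pairs out of ten the difference changes by 1.3 kcal/mol at most; of 181 pairs with a lower member in the gas phase, that member is still the lower in the conductor-like model of acetonitrile in 173, the other one in none, and the call is too close in 8; this pair is part of that count.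

Looking ahead to the next pair of this class, take the difference in the conductor-like model of acetonitrile to be its value in the gas phase: within 1.3 kcal/mol of that value eight times out of ten; the lower member stays the lower in 173 of 181 pairs that can be ranked; single reaction energies are shifted at least twice as much, 1.5 kcal/mol against 0.6 kcal/mol in the median; the counts compare one setting with the other and give no verdict on the continuum model.

In this pair the difference changes by 0.9 kcal/mol, within the rule's 1.3 kcal/mol; and the hydrogen member keeps the lower reaction energy from the gas phase to the conductor-like model of acetonitrile.

How often such an estimate holds was counted on some computed cases of the class; for further cases it may hold less often.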